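Let us begin with what the forecaster had in front of it: the two structures, the bonds that change, the level of theory and the medium, and no number of the calculation. You can read the same drawing with me: `C[C:1](N)=[O:6].C[C:8](O)=[C:3](C)C>>C[C:1]1(N)[O:6][C:3](C)(C)[C:8]1(C)O`. Partner A is `C[C:3](C)=[C:8](C)O`, which bears C3 and C8, and partner B is `C[C:1](N)=[O:6]`, which bears C1 and O6. On partner A, C8 carries the hydroxyl group and a methyl group, and C3 carries two methyl groups. On partner B, C1 carries the amino group and a methyl group, and O6 is the double-bonded oxygen. C8-C1 and C3-O6 form, while C8-C3 and C1-O6 each drop to a single bond. The product holds a four-membered ring of C1, O6, C3 and C8.

What can you say from that alone? The forecaster reasoned that closing two double bonds into a four-membered ring in one step should be symmetry-disfavored. It reasoned that the electronic match should be poor as well. The hydroxyl group on C8 should push density toward C3, and C3 would then have to bond to O6, an oxygen that should itself be rich in electrons. C8 would be the poorer carbon of the pair, yet it would have to bond to the electrophilic C1. From those two points the forecaster guessed a figure for the barrier. The forecaster thought the reaction should release little energy or none, so the transition state should be late. Both forming bonds should then already be short there. It reasoned that the carbon-oxygen bond should be the shorter of the two at that point, with a shorter final length and a smaller atom in oxygen. It guessed a length for each of them.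

Now turn to the calculation, and take the new carbon-carbon bond. The optimised saddle point has C8-C1 measuring 1.97 Å at the transition state. The forecast of 2.10 Å for C8-C1 came out 0.13 Å too long, which counts as a hit. Now the carbon-oxygen bond. Here the saddle point has C3-O6 measuring 2.10 Å. The forecast of 1.95 Å for C3-O6 came out 0.15 Å too short, which counts as a hit. But the guess that the carbon-oxygen bond would be the shorter of the two at the transition state does not hold: it is the longer. For comparison, look at the finished ring, with C8-C1 measuring 1.58 Å at the product end of the path and C3-O6 measuring 1.46 Å.

How high is the climb? Energies are given in electronic energy at M06-2X/def2-TZVP//B3LYP-D3(BJ)/def2-SVP in the gas phase, unless something else is named, and a barrier is counted from the separated molecules. What does the climb cost each partner? The electronic distortion energy of partner B at B3LYP-D3(BJ)/def2-SVP in the gas phase, 27.5 kcal/mol, is larger than that of partner A, 19.3 kcal/mol. The 19.3 kcal/mol of electronic energy to distort partner A, the 27.5 kcal/mol of electronic energy to distort partner B and the electronic interaction energy of 7.6 kcal/mol between them add up to the barrier of 54.4 kcal/mol in electronic energy above the separated molecules at B3LYP-D3(BJ)/def2-SVP in the gas phase. For the barrier under test, the calculation arrives at a 58.7 kcal/mol barrier in electronic energy above the separated molecules at M06-2X/def2-TZVP//B3LYP-D3(BJ)/def2-SVP in the gas phase. The blind forecast of 48.0 kcal/mol for the barrier in electronic energy above the separated molecules at M06-2X/def2-TZVP//B3LYP-D3(BJ)/def2-SVP in the gas phase came out 10.7 kcal/mol too low.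

Next, the electrons. Bond orders are Wiberg bond orders in the IAO basis and charges are IAO charges, at B3LYP-D3(BJ)/def2-SVP. Look at the frontier orbitals, where the gap from the HOMO of partner B to the LUMO of partner A at B3LYP-D3(BJ)/def2-SVP, 7.8 eV, is larger than the gap from the HOMO of partner A to the LUMO of partner B at B3LYP-D3(BJ)/def2-SVP, 6.4 eV. Which way does charge travel between the partners? Partner A has given up 0.25 e of charge at the transition state, and partner B has taken up 0.25 e of charge at the transition state. Inside the ring atoms, you can set O6 with a charge of -0.46 e at the reactant end of the path beside O6 with a charge of -0.68 e at the transition state.

How far have the forming bonds come? The saddle point shows a bond order of 0.45 for C8-C1 and a bond order of 0.21 for C3-O6. C8-C1 stands at 50% of its change in bond order, and C3-O6 stands at 24% of its change in bond order. On average the two forming bonds stand at 37% of their change in bond order. Along the path the bonds change in one stage. The blind forecast that the transition state would be late does not hold: the saddle point is early.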